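Ring first, and it has to be dug out of the drawing: `C[C:8](C)([CH2:6][CH:7]=[CH2:5])[CH:2]=[CH2:4]>>C[C:8](C)=[CH:2][CH2:4][CH2:5][CH:7]=[CH2:6]`. Start at C4, the methylene end of the vinyl group, and walk along the carbon chain: C4, C2, C8, C6, C7, C5. That is six carbons with a double bond at each end of the chain, C2-C4 on one side and C5-C7 on the other. C8 and C6 stand between the two double bonds, so the reactant is a diene of the kind that undergoes a Cope rearrangement. C8 carries the two methyl groups, and neither methyl carbon belongs to the chain. Note to self: the methyls are spectators in the bookkeeping, since no bond to them changes.

Now compare the two sides. The chain ends, C4 and C5, are separate methylene carbons in the reactant and bonded neighbours in the product. At the saddle point the reacting atoms form a ring of six atoms, a boat. Go round that ring from C4, link by link. C5-C4 forms. C5-C7 drops to a single bond. C7-C6 rises to a double bond. C6-C8 breaks. C8-C2 rises to a double bond. C2-C4 drops to a single bond. So one bond forms, one breaks, and the other four links each change by one order.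

The product is again a diene, with C4 and C5 as the two methylene carbons between its double bonds. One double bond is C7-C6, now at the end of the chain, and the other is C8-C2, with both methyl groups on C8. No hydrogen moves, and every atom is neutral as drawn on both sides.

How high is the pass for this shift of bonds?

No structure was relaxed in a solvent: each number there rests on single points at the gas-phase geometries and is set against the gas phase; energies are electronic, at B3LYP-D3(BJ)/def2-SVP, the barrier counted from the minimum at the reactant end of the path; 0.5 kcal/mol or less counts as about the same. For this step the calculation finds a barrier of 38.6 kcal/mol in the gas phase. The conductor-like model lowers the barrier by 0.1 kcal/mol in acetonitrile and leaves it unchanged to the tenth of a kcal/mol in toluene: both count as about the same as in the gas phase. SMD lowers the barrier by 0.5 kcal/mol in acetonitrile and lowers it by 0.4 kcal/mol in toluene: both count as about the same as in the gas phase. Which of the two continuum models is used, the conductor-like one or SMD, moves the barrier by no more than 0.5 kcal/mol for either solvent. The charges are IAO charges. The labelled atoms are the six chain carbons of the drawing, C2, C4, C5, C6, C7 and C8, and at them C5-C4 forms, C6-C8 breaks, C7-C6 and C8-C2 rise to double bonds, and C5-C7 and C2-C4 drop to single bonds. Signs aside, the labelled atoms bear about as much charge at the transition state as at the reactant end of the path. Of every 100 steps computed alike whose labelled atoms bear about as much charge, signs aside, at the transition state, acetonitrile in the conductor-like model lowers the barrier in 54, leaves it about the same in 33 and raises it in 13: this step is one of the 33 with about the same barrier; in SMD acetonitrile leaves this step's barrier about the same. This step's gas-phase barrier is better taken from ωB97M-V/def2-TZVP, which on the same geometries gives 47.3 kcal/mol.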